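The task: follow this addition of a borane to an alkyne along its path, from the reactant end onward, and state where the transition state lies, how high the barrier stands, and whether the transition state counts as early or late.

At the reactant end of the path stand two molecules, the alkyne `C#Cc1cccc(OC)c1` and the borane `CBC`. As drawn, with labels on the reacting atoms, the step is `COc1cccc([C:5]#[CH:1])c1.C[BH:7]C>>COc1cccc([C:5](=[CH2:1])[B:7](C)C)c1`. The step drawn here, read from left to right, is a hydroboration of an alkyne by a free monomeric borane, boron and hydrogen adding to one side over four centres.

In the alkyne, C5 and C1 are joined by the triple bond. C1 is the terminal carbon and carries one hydrogen. C5 stands between C1 and the benzene ring, and that ring carries a methoxy group meta to the alkyne. In the borane, B7 carries two methyl groups and H7, which gives it three neighbours. On the left of the arrow, B7 and C5 share no bond, and neither do C1 and H7.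

On the right of the arrow, B7 sits on C5, the carbon that keeps the ring, and the former H7 sits on C1, which now holds two hydrogens as a methylene end. Two bonds form, C5-B7 and C1-H7, and one bond breaks, B7-H7. C5-C1 is drawn triple on the left and double on the right. Read across the arrow, C5 and C1 each take one new bond, and B7 trades its bond to H7 for a bond to C5. B7 has three bonds on either side. The ring, the methoxy group and the two methyl groups keep their bonds as drawn.

Energies and bond orders come in from here on. Here the level is B3LYP-D3(BJ)/def2-SVP in the gas phase, energies are told in electronic energy and a barrier is measured from the complex of the two partners, save where something else is named. By bond order is meant the Wiberg bond order in the IAO basis, by charge the IAO charge.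

The atoms to watch are C5 and B7, then C1 and H7. At 2% of the stretch of the path in which the bonds change, the electronic energy at B3LYP-D3(BJ)/def2-SVP in the gas phase is 3.0 kcal/mol above the complex of the two partners, with C5-B7 at 2.38 Å (bond order 0.16), C1-H7 at 2.34 Å (0.01), B7-H7 at 1.22 Å (0.93).

Where does the transition state lie? 42% of the stretch of the path in which the bonds change lies before the transition state.

How high is the barrier? The transition state has a barrier that comes to 7.9 kcal/mol above the complex of the two partners, in electronic energy at B3LYP-D3(BJ)/def2-SVP in the gas phase. Beside it stands a barrier that comes to 8.3 kcal/mol above the complex of the two partners, in electronic energy at ωB97M-V/def2-TZVP//B3LYP-D3(BJ)/def2-SVP in the gas phase.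

Is this transition state early or late? Early or late is judged here by the bond orders: on average the three forming and breaking bonds have come 30% of their way at the transition state (early under 40%, late over 60%), which makes it early; the place on the way, in per cent of the stretch, is a second measure. Along the path the bonds change in one stage.

H7 is the atom shared by B7-H7 and C1-H7, and the eye goes back to these two bonds and to C5-B7. At 99% of the stretch of the path in which the bonds change, the electronic energy at B3LYP-D3(BJ)/def2-SVP in the gas phase is 28.2 kcal/mol below the complex of the two partners, with C5-B7 at 1.56 Å (bond order 0.92), C1-H7 at 1.11 Å (0.93), B7-H7 at 2.20 Å (0.03). The point at 99% of that stretch is not the path's end: its energy stands 16.4 kcal/mol above the minimum at the product end of the path. The step has a reaction energy that comes to -44.6 kcal/mol between the minima at the two ends of the path, in electronic energy at B3LYP-D3(BJ)/def2-SVP in the gas phase.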